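Two bonds have to form and two have to break in `N#Cc1cc[nH:1][c:7](=[O:6])n1.[OH2:2]>>N#Cc1cc[n:1][c:7]([OH:6])n1.[OH2:2]`: H1-O2 and O6-H2 are the new bonds, while H1-N1 and O2-H2 are lost. As drawn, from left to right, this step is a tautomerisation by a 1,3-proton shift over one relay molecule. The ring of `N#Cc1cc[nH:1][c:7](=[O:6])n1` has six atoms, two of them nitrogen, and a cyano group is attached to the carbon next to the second ring nitrogen. Carbon C7 is bonded to N1, to the second ring nitrogen and to O6, so one atom, C7, separates N1 from O6. In `N#Cc1cc[n:1][c:7]([OH:6])n1`, O6 carries the former H2 and N1 carries no hydrogen. The water molecule `[OH2:2]` starts with O2 bonded to H2 and ends with O2 bonded to the former H1, so the hydrogen that reaches O6 is a different atom from the one that leaves N1. Three atoms give up or receive hydrogen: N1, O2 and O6. H1 and H2 are the only atoms that change partners, so no bond between two heavier atoms forms or breaks. In the drawing, C7-O6 drops to a single bond. What the drawing leaves open is the energy along the path and how the four bonds move relative to one another.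

What follows is electronic energy at B3LYP-D3(BJ)/ma-def2-SVP (with p functions on hydrogen) in a conductor-like polarizable continuum model of water, with each barrier counted from the complex of the two partners, wherever nothing else is named; the geometries were optimised in that medium too. Bond orders are Wiberg bond orders in the IAO basis. Attention goes to atoms H1 and H2: once 6% of the stretch of the path in which the bonds change lies behind, the electronic energy at B3LYP-D3(BJ)/ma-def2-SVP (with p functions on hydrogen) in a conductor-like polarizable continuum model of water has come to 1.5 kcal/mol above the complex of the two partners; H1-O2 measures 1.70 Å (bond order 0.12), O6-H2 measures 1.70 Å (0.12), H1-N1 measures 1.04 Å (0.76), O2-H2 measures 0.99 Å (0.75). Where on the path does the transition state lie? The transition state lies at 51% of the stretch of the path in which the bonds change. How far have the four forming and breaking bonds come there? The four forming and breaking bonds have made 48% of their change in bond order at the transition state, on average: by that measure (under 40% early, over 60% late) it is central; where it lies on the way, in per cent of the stretch, is another measure. How high does it stand? The computed profile has a barrier that comes to 14.2 kcal/mol above the complex of the two partners, in electronic energy at B3LYP-D3(BJ)/ma-def2-SVP (with p functions on hydrogen) in a conductor-like polarizable continuum model of water. Beside it stands a barrier that comes to 15.2 kcal/mol above the complex of the two partners, in electronic energy at ωB97M-V/def2-TZVP//B3LYP-D3(BJ)/ma-def2-SVP (with p functions on hydrogen) in a conductor-like polarizable continuum model of water.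

Do the bonds change together or one after the other? Along the path H1-O2 and H1-N1 change together, and along the path O6-H2 and O2-H2 change together. At H1, H1-O2 is half changed at 46% of the stretch of the path in which the bonds change, and H1-N1 is half changed at 47% of that stretch. At H2, O6-H2 is half changed at 57% of that stretch, and O2-H2 is half changed at 58% of that stretch. Along the path the bonds change in one stage. How do the bonds stand against one another at the transition state itself? H1-O2 is further along than O6-H2 at the transition state, and at the transition state, O2-H2 is less advanced than H1-N1. For the two bonds at H2, at the transition state, O2-H2 and O6-H2 are about equally far along.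

The next atoms to look at are O2 and O6: once 74% of the stretch of the path in which the bonds change lies behind, the electronic energy at B3LYP-D3(BJ)/ma-def2-SVP (with p functions on hydrogen) in a conductor-like polarizable continuum model of water has come to 7.5 kcal/mol above the complex of the two partners; H1-O2 measures 1.00 Å (bond order 0.69), O6-H2 measures 1.03 Å (0.64), H1-N1 measures 1.64 Å (0.18), O2-H2 measures 1.47 Å (0.22). From the point at 74% of that stretch the energy has 3.6 kcal/mol yet to fall to the minimum at the product end of the path. The computed step has a 3.9 kcal/mol reaction energy between the minima at the two ends of the path, in electronic energy at B3LYP-D3(BJ)/ma-def2-SVP (with p functions on hydrogen) in a conductor-like polarizable continuum model of water.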